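The problem as it is set: ethene and a hydroxy-substituted cyanamide exchange partners according to `C=[CH2:3].N#[C:1][NH:5]O>>C=[CH:3][C:1]#N.O[NH2:5]`. How high is the barrier of this step, and where does its transition state lie between the two sides? On the convention of the answer: energies are given in electronic energy at B3LYP-D3/TZVP in the gas phase, unless something else is named, and a barrier is counted from the separate reactants, each as the data set optimised it on its own. Bond orders and charges are ours, at B3LYP-D3(BJ)/def2-SVP on the geometries of the RGD1 data set; the energies are that set's own, at B3LYP-D3/TZVP; the set assigned the saddle point to this reaction with a trained classifier, and it reports no path followed from it at a DFT level.

What has to be known before anything else? Which bonds change. In the reactants, `C=[CH2:3]` holds H3 on C3, and `N#[C:1][NH:5]O` holds the cyano carbon C1 on N5, the nitrogen that bears the hydroxyl group. In the products, `C=[CH:3][C:1]#N` and `O[NH2:5]`, the partners are swapped. C1-C3 forms and N5-H3 forms; C3-H3 breaks and N5-C1 breaks. The four reacting atoms make a ring of four at the saddle point.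

What would one say about the height without a computer? The forecaster reasoned that neither reactant is prepared for this exchange. It thought the vinylic bond to hydrogen strong and unpolarised, and it thought the cyano carbon a weak electrophile toward a plain alkene. The hydroxyl group on N5 was expected to help somewhat by making that nitrogen a better leaving group. A small ring with a migrating hydrogen should align its orbitals poorly, and the forecaster concluded that the barrier would be high. For this step the calculation gives a barrier of 72.5 kcal/mol in electronic energy at B3LYP-D3/TZVP in the gas phase (above the separate reactants, each as the data set optimised it on its own). On the height: the blind forecast of 58.0 kcal/mol for the barrier in electronic energy at B3LYP-D3/TZVP in the gas phase (above the separate reactants, each as the data set optimised it on its own) lies 14.5 kcal/mol under the calculated value.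

What lies on the other side of the saddle point? The calculation gives a reaction energy in electronic energy at B3LYP-D3/TZVP in the gas phase (between the molecules of the two sides, each as the data set optimised it on its own) that comes to -12.9 kcal/mol. For the back reaction it gives a reverse barrier of 85.3 kcal/mol in electronic energy at B3LYP-D3/TZVP in the gas phase (above the separate products, each as the data set optimised it on its own).

What does the ring look like? The forecaster judged the bond between C1 and N5 to be the weakest link of the ring. It expected that bond to be clearly stretched at the saddle point, and it expected the new carbon-carbon contact to be long. The calculated geometry has C1-C3 at 1.63 Å and N5-H3 at 1.41 Å and C3-H3 at 1.38 Å and N5-C1 at 1.53 Å at the transition state. On the forming carbon-carbon bond: the forecast of 2.05 Å for C1-C3 is 0.42 Å longer than the calculated value. On the breaking carbon-nitrogen bond: the forecast of 1.75 Å for N5-C1 is 0.22 Å longer than the calculated value.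

Distances of unlike bonds are hard to set against each other, so a common measure is needed. On that measure: by bond order is meant the Wiberg bond order in the IAO basis, by charge the IAO charge, at B3LYP-D3(BJ)/def2-SVP on the data set's geometries. For the two heavy-atom bonds, C1-C3 has made 66% of its change in bond order at the transition state, and N5-C1 has made 32% of its change in bond order. Set side by side: at the transition state, N5-C1 is less advanced than C1-C3. For the two bonds to hydrogen, C3-H3 has made 56% of its change in bond order at the transition state, and N5-H3 has made 43% of its change in bond order. Among the two forming bonds, at the transition state, N5-H3 is less advanced than C1-C3.

How polar is the ring? The calculation puts a charge of -0.28 e on C3 at the transition state and a charge of 0.23 e on H3. On the other two corners it puts a charge of 0.14 e on C1 and a charge of -0.15 e on N5.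

How evenly do the four bonds share the change, and where does that place the saddle point? The calculation gives a synchronicity of 0.84 at the transition state. Over the whole ring, the four forming and breaking bonds have made 49% of their change in bond order on average at the transition state. On the position: this is a central transition state.

In short: a barrier of 72.5 kcal/mol in electronic energy at B3LYP-D3/TZVP in the gas phase (above the separate reactants, each as the data set optimised it on its own); a central transition state.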